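A terminal alkyne with a quaternary carbon next to its triple bond meets boron trichloride in the step `CC(C)(c1ccccc1F)[C:2]#[CH:5].Cl[B:8](Cl)[Cl:9]>>CC(C)(c1ccccc1F)/[C:2](=[CH:5]/[Cl:9])[B:8](Cl)Cl`. As drawn, from left to right, this step is a haloboration of an alkyne, boron and the halogen adding to one side over four centres.

In the alkyne `[CH:5]#[C:2]C(C)(C)c1ccccc1F`, the terminal carbon C5 carries a hydrogen atom. The internal carbon C2 is attached to a quaternary carbon that bears two methyl groups and an ortho-fluorophenyl ring, with the fluorine on the ring carbon adjacent to the point of attachment. The second molecule, `Cl[B:8](Cl)[Cl:9]`, is boron trichloride, with boron labelled B8 and one of its three chlorine atoms labelled Cl9. The product `CC(C)(/[C:2](=[CH:5]/[Cl:9])[B:8](Cl)Cl)c1ccccc1F` is an alkene with a dichloroboryl group on C2 and a chlorine atom on C5. Two bonds are new on the product side: C2-B8 and C5-Cl9. One bond is gone: B8-Cl9, which tied the migrating chlorine to boron. C2-C5, a triple bond in the alkyne, is drawn as a double bond in the product. Boron ends up on the internal carbon, beside the quaternary centre, and Cl9 on the terminal carbon, which also carries the hydrogen atom. The double bond is drawn with a defined geometry: B8 and Cl9 lie on the same side of it, and the quaternary carbon lies across from Cl9.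

The level is B3LYP-D3(BJ)/def2-SVP in the gas phase, for geometries and harmonic frequencies too; in this class two molecules become one; the two reaction energies told here are taken between the separate, relaxed molecules of the two sides, as the product side's energy less the reactant side's. For this step the calculation gives a reaction energy of -19.4 kcal/mol in electronic energy and of -16.8 kcal/mol with zero-point energy: its correction is +2.6 kcal/mol. Zero-point energy is what vibrations hold even at absolute zero; one molecule made from two has more vibrations than the two had together. Taking every class together, over 22,029 computed steps in which two molecules become one, none larger than 28 non-hydrogen atoms, the median correction is +4.5 kcal/mol, four in five from +3.4 kcal/mol to +5.6 kcal/mol; a step of an unknown class can go by this: add 4.5 kcal/mol to its electronic reaction energy, give or take 1.1 kcal/mol. That margin comes from the classes counted, most of them cycloadditions, and holds less often outside them. For the 62 steps counted in this class alone the correction has a median of +2.7 kcal/mol and spans +2.4 kcal/mol to +3.1 kcal/mol in four cases of five; the step told here stands inside that range. With the class known, add 2.7 kcal/mol to a further step's electronic reaction energy to get the one with zero-point energy, with a margin of 0.4 kcal/mol, as far as that range reaches from the median; the margins told here describe the correction's spread, not the reaction energy's accuracy. This step by the coarser rule: -14.9 kcal/mol, against -16.8 kcal/mol from the calculation, a gap of 1.9 kcal/mol, outside that rule's margin of 1.1 kcal/mol. The class's rule on this step: -19.4 kcal/mol plus 2.7 kcal/mol gives -16.7 kcal/mol, 0.1 kcal/mol from the computed -16.8 kcal/mol, inside the class's margin of 0.4 kcal/mol; of the two the class's rule lands nearer.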